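Start from the drawing and the groups on the reacting atoms: `CO[B:5](OC)[CH2:9]/[CH:4]=[CH:8]\C.FC(F)[CH:7]=[O:6]>>CO[B:5](OC)[O:6][C@H:7](C(F)F)[C@H:8](C)[CH:4]=[CH2:9]`. The step drawn here, read from left to right, is an allylboration of an aldehyde.

Left side, two molecules. The first is a boronic ester: B5 carries two methoxy groups and is joined to the methylene carbon C9, and C9 is joined to C4, one end of the double bond between C4 and C8. C8 carries a methyl group, and that methyl group and C9 stand cis across the double bond as drawn. The second molecule is difluoroacetaldehyde: C7 is the carbonyl carbon, O6 is its oxygen, and the difluoromethyl group sits on C7.

Right side, one molecule: a borate ester with a vinyl group. Two bonds are new here. C8-C7 forms, joining the methyl-bearing alkene carbon to the carbonyl carbon, and B5-O6 forms, joining boron to the carbonyl oxygen. One bond is gone: C9-B5 breaks, which leaves C9 as the methylene end of the vinyl group. C4-C9 rises to a double bond, while C8-C4 drops to a single bond and O6-C7 drops to a single bond. C7 and C8 are neighbouring stereocentres in the product, each with its configuration drawn.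

A reaction energy here is the product side's energy less the reactant side's, taken between the separate, relaxed molecules of the two sides; the geometries, the harmonic frequencies and the energies all come from one level, B3LYP-D3(BJ)/def2-SVP in the gas phase; the class is one in which two molecules become one; 298.15 K, every species an ideal gas at 1 atm. In electronic energy the reaction energy is -52.8 kcal/mol, in free energy -35.8 kcal/mol: this step's correction comes to +17.0 kcal/mol. The entropy term alone comes to +13.7 kcal/mol: the product is one molecule where two moved and turned freely, and that motion is now vibration; zero-point energy and thermal enthalpy make up the other +3.3 kcal/mol of the correction. Across all classes, over 22,021 computed steps in which two molecules become one (none larger than 28 non-hydrogen atoms), the median of the corrections is +18.1 kcal/mol and four in five fall between +16.1 kcal/mol and +19.7 kcal/mol; where no class is known, add 18.1 kcal/mol to the electronic reaction energy and keep a margin of 2.0 kcal/mol. That count is mostly of cycloadditions, though, and a whole class of any kind can lie outside its margin, often at about 15 kcal/mol. Set apart as this class, 98 counted steps show a median correction of +16.9 kcal/mol, with +15.9 kcal/mol to +18.5 kcal/mol for four in five; this step lies inside that range. The class's rule gives a further step's reaction energy in free energy as its electronic reaction energy plus 16.9 kcal/mol, give or take 1.6 kcal/mol, as far as that range reaches from the median; it is the correction's spread that the margin measures: how accurate the reaction energy is at this level is another matter. For this step the coarser estimate is -34.7 kcal/mol, the computed value -35.8 kcal/mol: 1.1 kcal/mol away, inside the coarser rule's margin of 2.0 kcal/mol. By the class's rule the estimate is -52.8 kcal/mol plus 16.9 kcal/mol, or -35.9 kcal/mol: a gap of 0.1 kcal/mol to the computed -35.8 kcal/mol, inside that rule's margin of 1.6 kcal/mol; here the class's rule comes nearer.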